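`CC(C)/[CH:8]=[S+:2]/[O-:5].FC(F)(F)[C:3]#[CH:6]>>CC(C)[C@H:8]1[S:2][O:5][CH:6]=[C:3]1C(F)(F)F`

`FC(F)(F)c1cccc(/[CH:8]=[S+:2]/[O-:5])c1.FC(F)(F)[C:3]#[CH:6]>>FC(F)(F)c1cccc([C@H:8]2[S:2][O:5][CH:6]=[C:3]2C(F)(F)F)c1`

One class holds both reactions shown: taken from left to right as drawn, either one is a 1,3-dipolar cycloaddition of a sulfine (a thiocarbonyl oxide) to an alkyne.

In the isopropyl member and in the 3-(trifluoromethyl)phenyl member alike, the left-hand side holds two separate molecules and the right-hand side holds one. The alkyne is the same molecule in both: C3 and C6 share a triple bond, C3 carries a trifluoromethyl group, and C6 carries a hydrogen. Each sulfine has C8 doubly bonded to S2 and S2 bonded to O5, with a formal positive charge on S2 and a formal negative charge on O5. Each right-hand side is an uncharged five-membered ring of C8, S2, O5, C6 and C3. Two bonds form in each reaction: C8-C3 and O5-C6. The trifluoromethyl group of the alkyne therefore stands on the ring carbon bonded to C8, and the hydrogen of C6 on the ring carbon bonded to O5. C8-S2 drops to a single bond. The triple bond between C3 and C6 is gone, and a double bond joins these two atoms on the right-hand side. The one group that is changed sits directly on C8, an atom whose bonds change, on both sides of each reaction. In the isopropyl member it is an isopropyl group, joined through its central carbon. In the 3-(trifluoromethyl)phenyl member it is a 3-(trifluoromethyl)phenyl group, joined through a ring carbon, and the trifluoromethyl group of that ring stands at the meta position, away from the atoms whose bonds change.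

A difference of 1.0 kcal/mol or less is too close to call; above that, the lower reaction energy is the more negative or less positive one; the reaction energies compared are electronic ones, for the gas phase; reactants and products keep the structures optimised at B3LYP-D3(BJ)/def2-SVP, at whichever level their energy is computed; a reaction energy is, for both members, the difference between the separate, relaxed molecules of the two sides, left-hand side subtracted from right-hand side. The isopropyl member's reaction energy at B3LYP-D3(BJ)/def2-SVP amounts to -75.5 kcal/mol, the 3-(trifluoromethyl)phenyl member's to -70.7 kcal/mol; the two differ by 4.8 kcal/mol, with the isopropyl member the lower. At ωB97M-V/def2-TZVP, -61.2 kcal/mol is computed as the reaction energy of the isopropyl member, -60.0 kcal/mol as that of the 3-(trifluoromethyl)phenyl member: the isopropyl member is lower in reaction energy by 1.2 kcal/mol. Subtracting the isopropyl member's reaction energy from the 3-(trifluoromethyl)phenyl member's gives the energy of a formal exchange: the 3-(trifluoromethyl)phenyl member's reaction forwards, the isopropyl member's backwards. Putting ωB97M-V/def2-TZVP in place of B3LYP-D3(BJ)/def2-SVP shifts the isopropyl member's reaction energy by +14.3 kcal/mol and the 3-(trifluoromethyl)phenyl member's by +10.7 kcal/mol; with its sign, the difference is +4.8 kcal/mol before and +1.2 kcal/mol after the change, 3.6 kcal/mol apart. In this class, where 566 pairs of 461 reactions are counted, 0.6 kcal/mol is the median size of a difference's change, 11.6 kcal/mol that of a reaction energy's shift; in eight pairs out of ten the change is 1.8 kcal/mol or less; ranking is possible at B3LYP-D3(BJ)/def2-SVP for 435 pairs: at ωB97M-V/def2-TZVP the ranking comes out the same in 374, opposite in none, too close to call in 61; this pair was itself counted. In the case of one more pair from this class, take the difference as it stands at B3LYP-D3(BJ)/def2-SVP and use that value at ωB97M-V/def2-TZVP: eight pairs out of ten stay within 1.8 kcal/mol; of the 435 ranked pairs the ranking survives in 374; single reaction energies are shifted at least twice as much, 11.6 kcal/mol against 0.6 kcal/mol in the median; the accuracy of either level is not what these counts test. Held against that rule, this pair's difference changes by 3.6 kcal/mol, outside the rule's 1.8 kcal/mol; the ranking is the same both times: the isopropyl member lies lower at B3LYP-D3(BJ)/def2-SVP and at ωB97M-V/def2-TZVP.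

How often such an estimate holds was counted on some computed cases of the class; for further cases it may hold less often.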